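Bonds to make and break in `[CH2:8]=[CH:6][CH2:7][O:4][C:5]#[N:3]>>[CH2:8]([CH:6]=[CH2:7])[N:3]=[C:5]=[O:4]`: N3-C8 has to form and O4-C7 has to break. As drawn, from left to right, this step is a [3,3]-sigmatropic rearrangement of an allylic cyanate or thiocyanate to an isocyanate or isothiocyanate.

The reactant is allyl cyanate, an open chain of six heavy atoms with no formal charge anywhere. Reading along it from the alkene end: C8 is a terminal methylene carbon with two hydrogens, double-bonded to C6. C6 bears one hydrogen and a single bond to C7. C7 is a methylene carbon with two hydrogens, and it carries O4. O4 has no hydrogen and links C7 to C5, the carbon of the cyano group. C5 has no hydrogen either, and its triple bond runs to N3, the far end of the chain. All six heavy atoms are reacting atoms, and hydrogen is the one substituent on any of them. All five hydrogens stay on the carbons that carry them.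

N3 and C8 are the two ends of the chain, and the new bond joins them. O4-C7 is the middle link of the chain, and it is lost. At the saddle point the reacting atoms form a ring of six atoms: N3, C5, O4, C7, C6 and C8. The other four bonds of the chain change order in the same step. C5-O4 rises to a double bond, and so does C7-C6. N3-C5 goes from triple to double. C6-C8 drops to a single bond.

What is new in the product, allyl isocyanate: C8 now bears N3, C5 is doubly bonded to both N3 and O4, and C7 is the terminal methylene carbon of the new alkene.

The geometries come from B3LYP-D3(BJ)/def2-SVP; the barriers, electronic energies in the gas phase, count from the reactant at its lowest located minimum. Between B3LYP-D3(BJ)/def2-SVP and ωB97M-V/def2-TZVP this step's barrier moves by +3.9 kcal/mol: from 15.6 kcal/mol to 19.5 kcal/mol. Eight of ten of the 165 steps of its class computed alike show a move between +4.1 kcal/mol and +6.9 kcal/mol, with a median of +5.1 kcal/mol: this step lies under the lower end of that span. A next step of this class computed alike: its barrier at B3LYP-D3(BJ)/def2-SVP plus the class's median, give or take 1.8 kcal/mol, is what to expect at ωB97M-V/def2-TZVP: it held in eight of ten or more of these steps. Held against this step: the sum, 20.7 kcal/mol, lies 1.2 kcal/mol from the barrier at ωB97M-V/def2-TZVP, 19.5 kcal/mol: inside the allowance.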